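`C[N:6](C)Cc1ccc(Br)cc1.N#C[CH2:3][Br:1]`

Take nothing on trust; begin with what is drawn. N6 carries two methyl groups and a benzyl group, and the ring of that benzyl group has a bromine para to its methylene. C3 is a methylene that bears a cyano group and Br1. The step as drawn is `C[N:6](C)Cc1ccc(Br)cc1.N#C[CH2:3][Br:1]>>C[N+:6](C)(Cc1ccc(Br)cc1)[CH2:3]C#N.[Br-:1]`. The step drawn here, read from left to right, is a Menshutkin reaction (an amine with an alkyl halide). N6-C3 forms and C3-Br1 breaks, and Br1 leaves as bromide.

The forecaster reasoned that N6 would attack C3 and expel bromide in one concerted stage through a single transition state. It reasoned that the cyano group on C3 would make this bromide a much better electrophile than a simple alkyl bromide. N6 should be fairly basic with its two methyl groups and its benzyl group. Bromide should be a good leaving group. The forecaster concluded that the barrier should be somewhat lower than for a plain alkyl bromide with a tertiary amine. It thought that charge separation would lag the attack of N6. The forecaster concluded that N6-C3 would form earlier than C3-Br1 would break. The forecaster judged that a good leaving group and well-stabilised ions should put the transition state in the central part of the path.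

Test all of that against the calculation. From here on, the level is B3LYP-D3(BJ)/ma-def2-SVP (with p functions on hydrogen) in a conductor-like polarizable continuum model of acetonitrile and the energies are given in electronic energy, unless something else is named; a barrier is counted from the complex of the two partners; the geometries were optimised in that medium too. Bond orders are Wiberg bond orders in the IAO basis.

What do N6-C3 and C3-Br1 measure partway up the climb? 24% into the stretch of the path in which the bonds change, the electronic energy at B3LYP-D3(BJ)/ma-def2-SVP (with p functions on hydrogen) in a conductor-like polarizable continuum model of acetonitrile stands at 6.3 kcal/mol above the complex of the two partners; N6-C3 is 2.39 Å long (bond order 0.17), C3-Br1 is 2.26 Å long (0.69).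

Where does the transition state lie? The transition state comes at 39% of the stretch of the path in which the bonds change. On the place of the saddle point, the blind forecast that the transition state would be central does not hold: judged by how far the bond changes have come, the transition state is early.

How high is it? The climb comes out as a 7.9 kcal/mol barrier in electronic energy above the complex of the two partners at B3LYP-D3(BJ)/ma-def2-SVP (with p functions on hydrogen) in a conductor-like polarizable continuum model of acetonitrile. Beside it stands a 14.6 kcal/mol barrier in electronic energy above the complex of the two partners at ωB97M-V/def2-TZVP//B3LYP-D3(BJ)/ma-def2-SVP (with p functions on hydrogen) in a conductor-like polarizable continuum model of acetonitrile. The blind forecast of 18.0 kcal/mol for the barrier in electronic energy above the complex of the two partners at B3LYP-D3(BJ)/ma-def2-SVP (with p functions on hydrogen) in a conductor-like polarizable continuum model of acetonitrile lies 10.1 kcal/mol over the calculated value.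

Do N6-C3 and C3-Br1 change together or one after the other? N6-C3 is half changed at 56% of the stretch of the path in which the bonds change, and C3-Br1 is half changed at 43% of that stretch. The blind forecast that N6-C3 would change before C3-Br1 along the path has the numbers leaning against it: they put C3-Br1 ahead, though not by enough on every measure for a firm call.

What remains of C3-Br1 further along? 73% into the stretch of the path in which the bonds change, the electronic energy at B3LYP-D3(BJ)/ma-def2-SVP (with p functions on hydrogen) in a conductor-like polarizable continuum model of acetonitrile stands at 1.4 kcal/mol below the complex of the two partners; N6-C3 is 1.89 Å long (bond order 0.66), C3-Br1 is 2.70 Å long (0.17). The point at 73% of that stretch is not the path's end: its energy stands 23.4 kcal/mol above the minimum at the product end of the path. The calculation gives a -24.8 kcal/mol reaction energy in electronic energy between the minima at the two ends of the path at B3LYP-D3(BJ)/ma-def2-SVP (with p functions on hydrogen) in a conductor-like polarizable continuum model of acetonitrile.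

In how many stages does the path run? The blind forecast that the path would run in one stage holds: the path has a single stage.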